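`CC(C)(O)[C:6](O)([OH:5])[CH2:9]O`

Two hydroxyl groups sit on C6 of the reactant, one of them the O5-H5 group, and a further hydroxyl group sits on the neighbouring methylene carbon C9: `CC(C)(O)[C:6](O)([OH:5])[CH2:9]O>>O[CH3:9].CC(C)(O)[C:6](O)=[O:5]`. In this step, as in every member of its class, a carbon-hydrogen bond forms, a carbon-carbon bond breaks, a hydrogen-oxygen bond breaks and a carbon-oxygen single bond becomes a double bond; the members are steps that start from one molecule, all from two public data sets and recomputed here. Membership goes by the changing bonds and by which of them share an atom, not by what else the molecule bears; the largest member has 10 non-hydrogen atoms. The reactant `CC(C)(O)[C:6](O)([OH:5])[CH2:9]O` is a tetraol of five carbons. Its central carbon C6 has four single bonds: two to oxygen, one to C9, and one to a tertiary carbon that bears two methyl groups and the fourth hydroxyl group. C9 carries two hydrogens, and H5 is bonded to O5 alone. In this step H5 passes from oxygen to carbon: O5-H5 breaks and C9-H5 forms. C6-C9 breaks, and C6-O5 rises to a double bond. At the saddle point C6, O5, H5 and C9 form a ring of four atoms. One molecule gives two: methanol `[CH3:9]O`, whose C9 now bears the former H5 as its third hydrogen, and the carboxylic acid `CC(C)(O)[C:6](=[O:5])O`, whose C6 now bears the double bond to O5. Measured from the minimum at the reactant end of the path, the two barriers share one level, B3LYP-D3(BJ)/def2-SVP in the gas phase, which also gave geometries and harmonic frequencies; in this class one molecule passes through the saddle point. At absolute zero the vibrations still hold energy, the zero-point energy; its change up to the saddle point corrects the electronic barrier. This step has an electronic barrier of 76.1 kcal/mol; with zero-point energy it stands at 71.0 kcal/mol: a correction of -5.1 kcal/mol. 191 steps of the class are counted: their median correction is -4.9 kcal/mol, and four of five run from -5.7 kcal/mol to -3.9 kcal/mol; this step's correction lies inside that range. On a further step of the class take 4.9 kcal/mol off the electronic barrier and keep a margin of 1.0 kcal/mol: that held in at least four of five counted steps. For this step the median correction gives 71.2 kcal/mol, the computed barrier 71.0 kcal/mol: a gap of 0.2 kcal/mol, inside the margin.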